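Student: How does the phenoxide get onto this ring, and what happens to the chlorine?

Tutor: At the transition state, how much of the new carbon-oxygen bond is there, and how much of the old carbon-chlorine bond remains? Begin with the structures. The reaction as drawn is `C1CN(CCN1C)c1nc(n[c:2](c1Cl)[Cl:1])NC.c1cc[c:7](cc1)[O-:9]>>c1(NC)n[c:2](c(Cl)c(N2CCN(C)CC2)n1)[O:9][c:7]1ccccc1.[Cl-:1]`. In kind, the step is an attack of an anion at a halogen-bearing aromatic carbon.

Now read the labels. One bond forms, C2-O9, and it joins the phenoxide oxygen to the ring carbon C2. One bond breaks, C2-Cl1. The substrate is neutral as drawn, and the formal negative charge sits on O9 in the phenoxide; in the products it sits on Cl1. The ring under attack has six atoms, two of them nitrogen. C2 lies between a ring nitrogen and the ring carbon that bears the other chlorine, and that chlorine is present in the product too. The two remaining ring carbons carry a methylamino group and a methylpiperazine ring.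

That leaves three open questions. How far apart are the atoms of each reacting bond at the saddle point? Which partner gives up charge? How high is the barrier?

Take the lengths. For the bond that breaks, the reference is C2-Cl1 at 1.74 Å at the start of the path. For the bond that forms, the reference is C2-O9 at 1.36 Å in the path's last minimum. The saddle point itself shows 1.82 Å for C2-O9 and 1.78 Å for C2-Cl1 at the saddle.

Lengths alone give only part of the answer to my opening question, so we turn to bond orders and charges. Here, charges and Wiberg bond orders stem from GFN2-xTB. The saddle point has a C2-O9 bond order of 0.47 at the saddle point and a C2-Cl1 bond order of 0.90. On the phenoxide side stands a C7-O9 bond order of 1.22. As for the charge, the phenoxide has given up charge at the transition state, and the substrate has taken up charge at the saddle point.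

Now for the energies. In what comes next, barriers count from the partners' complex, as gas-phase free energy (low modes after Grimme, 1 atm and 298 K), save where noted. The energies and structures were computed with OrbMol v2 (a neural network potential). For this step the computation gives a barrier of 16.6 kcal/mol. The whole step comes with a -20.0 kcal/mol reaction energy, between the two end minima, where the products remain together as one complex. The path was followed from one initial conformer. The potential stands in for ωB97M-V in def2-TZVPD. To match DFT on similar steps, the energy of the saddle point was lowered by three tenths of a kcal/mol.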